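Start with the drawn reactant, `[H]/[N:2]=[N:5]/[O:6][CH2:7]O`. N2 carries a hydrogen and is double-bonded to N5. N5 is singly bonded to O6, and O6 is tied to the methylene carbon C7, which also bears a hydroxyl group. In the product, `[H]/[N:2]=[N+:5](/[O-:6])[CH2:7]O`, the same hydroxymethyl group sits on nitrogen: C7 is now attached to N5, N5 is drawn with a positive formal charge, and O6 is left as a negatively charged oxygen with N5 as its only neighbour. N2 keeps its hydrogen and its drawn double bond to N5.

So the carbon moves from one atom to the next one along. C7-O6 breaks and C7-N5 forms, and O6 and N5 stay joined throughout. At the saddle point C7, O6 and N5 make up a three-membered ring, with N2 standing outside it.

That leaves several things open. How high is the barrier for such a shift? Where on the way does the top lie? How far has each of the two bonds to C7 come at that top? And does the carbon pass through anything on the way, or is it one continuous move?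

Two conventions before any numbers: bond orders are Wiberg bond orders in the IAO basis, and the level is B3LYP-D3(BJ)/def2-SVP in the gas phase and the energies are given in electronic energy, unless something else is named; a barrier is counted from the minimum at the reactant end of the path.

On the last question, the path has a single stage. As for the top, the transition state comes at 38% of the stretch of the path in which the bonds change, and judged by how far the bond changes have come, the transition state is central. Looking at the two bonds to C7 there, C7-O6 is further along than C7-N5 at the transition state.

The height of the top is the next thing to ask about. For the path itself the calculation gives a barrier in electronic energy above the minimum at the reactant end of the path at B3LYP-D3(BJ)/def2-SVP in the gas phase that comes to 61.7 kcal/mol. A second treatment on the same geometries yields a barrier in electronic energy above the minimum at the reactant end of the path at ωB97M-V/def2-TZVP//B3LYP-D3(BJ)/def2-SVP in the gas phase that comes to 64.6 kcal/mol.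

Now follow the carbon past the top. What to look at is how C7 stands between its old partner and its new one, in distance and in bond order. In the calculation, 49% into the stretch of the path in which the bonds change, the electronic energy at B3LYP-D3(BJ)/def2-SVP in the gas phase stands at 52.8 kcal/mol above the minimum at the reactant end of the path; C7-N5 is 2.09 Å long (bond order 0.44), C7-O6 is 2.23 Å long (0.06).

What remains is the product end of the stretch. There the interest lies in the length of the contact from C7 to N5, in what is left between C7 and O6, and in where the energy stands relative to the starting minimum. The computed path shows that 99% into that stretch the energy stands at 10.8 kcal/mol; C7-N5 is 1.68 Å long (bond order 0.74), C7-O6 is 2.34 Å long (0.08).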